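`C[N+:5](C)([O-:8])[CH2:1]/[CH:6]=[CH:4]/c1ccccc1Cl`

N5 carries two methyl groups, O8 and C1 in `C[N+:5](C)([O-:8])[CH2:1]/[CH:6]=[CH:4]/c1ccccc1Cl>>C[N:5](C)[O:8][C@H:4](c1ccccc1Cl)[CH:6]=[CH2:1]`. N5 has a positive formal charge and O8 a negative one. C1 is a methylene joined to C6, C6 is double-bonded to C4, and C4 bears a benzene ring with a chlorine on the ring carbon next to the point of attachment. As drawn, from left to right, this step is a [2,3]-Meisenheimer rearrangement of an allylic amine oxide. C4-O8 forms and C1-N5 breaks. C6-C1 rises to a double bond and C4-C6 drops to a single bond. As drawn, the product carries no formal charges.

The forecaster reasoned that the charged reactant is a high-energy species. It argued that the new carbon-oxygen bond should outweigh the carbon-nitrogen bond that is lost. The forecaster concluded that the step should release energy. It expected that losing the conjugation between alkene and ring would trim that release slightly. The forecaster judged that the cyclic transition state should keep the barrier down. It reasoned that the aryl group on C4 would stabilise partial radical or cationic character there and lower the barrier further.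

Now the energies. Energies are given in electronic energy at ωB97M-V/def2-TZVP//B3LYP-D3(BJ)/def2-SVP in the gas phase, unless something else is named, and a barrier is counted from the reactant at its lowest located minimum. For this saddle point the calculation finds a barrier in electronic energy above the reactant at its lowest located minimum at ωB97M-V/def2-TZVP//B3LYP-D3(BJ)/def2-SVP in the gas phase that comes to 20.5 kcal/mol. On the height of this climb: the blind forecast of 17.0 kcal/mol for the barrier in electronic energy above the reactant at its lowest located minimum at ωB97M-V/def2-TZVP//B3LYP-D3(BJ)/def2-SVP in the gas phase was 3.5 kcal/mol too low.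

Where else can the count start? The reactant end of the path is a starting point of its own, with a barrier in electronic energy above the minimum at the reactant end of the path at ωB97M-V/def2-TZVP//B3LYP-D3(BJ)/def2-SVP in the gas phase that comes to 19.3 kcal/mol.

The same structures can go to other methods. Keeping the structures of the saddle point and of the minima on both sides as B3LYP-D3(BJ)/def2-SVP gave them, the barrier in electronic energy above the reactant at its lowest located minimum in the gas phase is 8.6 kcal/mol at B3LYP-D3(BJ)/def2-SVP, 22.2 kcal/mol at M06-2X/6-311+G(d,p), 22.6 kcal/mol at M06-2X/def2-TZVP, 15.8 kcal/mol at PBE0-D3(BJ)/def2-TZVP and 20.5 kcal/mol at ωB97M-V/def2-TZVP. Next come the shifts against the method that made the geometries. Going from B3LYP-D3(BJ)/def2-SVP to M06-2X/6-311+G(d,p)//B3LYP-D3(BJ)/def2-SVP, in electronic energy in the gas phase, raises the barrier, counted from the reactant at its lowest located minimum, by 13.6 kcal/mol, and going from B3LYP-D3(BJ)/def2-SVP to M06-2X/def2-TZVP//B3LYP-D3(BJ)/def2-SVP, in electronic energy in the gas phase, raises the barrier, counted from the reactant at its lowest located minimum, by 14.0 kcal/mol. Going from B3LYP-D3(BJ)/def2-SVP to PBE0-D3(BJ)/def2-TZVP//B3LYP-D3(BJ)/def2-SVP, in electronic energy in the gas phase, raises the barrier, counted from the reactant at its lowest located minimum, by 7.2 kcal/mol.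

Continuum solvent comes last. Going from the gas phase to a conductor-like polarizable continuum model of acetonitrile at B3LYP-D3(BJ)/def2-SVP, in electronic energy, raises the barrier, counted from the reactant at its lowest located minimum, by 5.6 kcal/mol, and going from the gas phase to the SMD (solvation model based on density) continuum model of acetonitrile at B3LYP-D3(BJ)/def2-SVP, in electronic energy, raises the barrier, counted from the reactant at its lowest located minimum, by 4.4 kcal/mol. For the other solvent, going from the gas phase to a conductor-like polarizable continuum model of toluene at B3LYP-D3(BJ)/def2-SVP, in electronic energy, raises the barrier, counted from the reactant at its lowest located minimum, by 3.1 kcal/mol, and going from the gas phase to the SMD (solvation model based on density) continuum model of toluene at B3LYP-D3(BJ)/def2-SVP, in electronic energy, raises the barrier, counted from the reactant at its lowest located minimum, by 2.4 kcal/mol.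

That leaves where the step leads. The path ends with a reaction energy in electronic energy between the minima at the two ends of the path at ωB97M-V/def2-TZVP//B3LYP-D3(BJ)/def2-SVP in the gas phase that comes to -12.4 kcal/mol. It also shows a reaction energy in electronic energy between the minima at the two ends of the path at B3LYP-D3(BJ)/def2-SVP in the gas phase that comes to -13.9 kcal/mol. The two sides have a reaction energy in electronic energy between the separate, relaxed molecules of the two sides at ωB97M-V/def2-TZVP//B3LYP-D3(BJ)/def2-SVP in the gas phase that comes to -11.2 kcal/mol. The blind forecast of -24.0 kcal/mol for the reaction energy in electronic energy between the separate, relaxed molecules of the two sides at ωB97M-V/def2-TZVP//B3LYP-D3(BJ)/def2-SVP in the gas phase was 12.8 kcal/mol too low.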